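`CO[C:7]([O:3][CH2:1][C:8](c1ccc(Br)cc1)=[CH2:4])=[S:9]`

The bond to be made, S9-C4, and the bond to be broken, O3-C1, are read off the reaction `CO[C:7]([O:3][CH2:1][C:8](c1ccc(Br)cc1)=[CH2:4])=[S:9]>>CO[C:7](=[O:3])[S:9][CH2:4][C:8](c1ccc(Br)cc1)=[CH2:1]`. As drawn, from left to right, this step is a [3,3] rearrangement of an O-allylic thiono compound to the S-allylic thiolo compound, drawn as one step. The reactant is a thiono carbonate with C7 at its centre: C7 carries a methoxy group, a double bond to the sulfur atom S9 and a single bond to O3. O3 links C7 to an allylic unit through the methylene carbon C1, which is bonded to C8. C8, the central carbon of that unit, bears a para-bromophenyl group and is joined by a double bond to the terminal methylene carbon C4. The six atoms S9, C7, O3, C1, C8 and C4 form an open chain in this molecule, and the new bond S9-C4 joins the two ends of that chain. The product is an isomer of the reactant, a thiolo carbonate in which S9 links C7 to the allylic unit through C4. On the carbonyl side of the product, C7-O3 rises to a double bond and S9-C7 drops to a single bond. In the allylic unit, C1-C8 rises to a double bond and C8-C4 drops to a single bond, and C1 is the terminal methylene carbon of the product. The two ends of the allylic unit, C1 and C4, each carry two hydrogens on both sides of the reaction. A reaction energy is the difference between the reactant and the product, each at its lowest located minimum; all energies are electronic energies in the gas phase; both levels are run on one set of geometries, from B3LYP-D3(BJ)/def2-SVP. From B3LYP-D3(BJ)/def2-SVP to B3LYP-D3(BJ)/def2-TZVP this step's reaction energy goes from -14.5 kcal/mol to -17.1 kcal/mol: a shift of -2.6 kcal/mol. In this class, with 367 steps counted, the same change of level shifts the reaction energy by -2.3 kcal/mol in the median, by -2.7 kcal/mol to -1.8 kcal/mol in eight of ten; this step is among those counted and lies inside that span. For a further step of this class, take 2.3 kcal/mol off its reaction energy at B3LYP-D3(BJ)/def2-SVP to estimate the one at B3LYP-D3(BJ)/def2-TZVP; 0.5 kcal/mol is the margin, that span's farthest reach from its median; what the margin covers is the shift's spread among the counted steps, not the error of either level. Applied to this step, the rule turns -14.5 kcal/mol into -16.8 kcal/mol (less 2.3 kcal/mol); the value computed at B3LYP-D3(BJ)/def2-TZVP is -17.1 kcal/mol; the two values lie 0.3 kcal/mol apart, inside the margin; taken over unchanged, the value at B3LYP-D3(BJ)/def2-SVP would lie 2.6 kcal/mol from the one at B3LYP-D3(BJ)/def2-TZVP.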